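`[OH:3][CH2:9][CH2:5][CH:2]=[O:7]`

Of O7-H3, O3-H3 and C9-C5, which bonds have to be made and which broken in `[OH:3][CH2:9][CH2:5][CH:2]=[O:7]>>[OH:7][CH:2]=[CH2:5].[O:3]=[CH2:9]`, and what does the one molecule become? The steps of one class all share one pattern of changing bonds between the same elements; in this step a hydrogen-oxygen bond forms, a carbon-carbon bond breaks, a hydrogen-oxygen bond breaks, a carbon-carbon single bond becomes a double bond, a carbon-oxygen single bond becomes a double bond and a carbon-oxygen double bond becomes a single bond; the members are steps that start from one molecule, taken from two public data sets and computed anew. Of a structure only the changing bonds, and which of them have an atom in common, decide on membership; 10 non-hydrogen atoms is the largest member's size.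

The single reactant is an unbranched aldehyde of three carbons with a hydroxyl group at the end of the chain opposite the carbonyl. C2 is the aldehyde carbon: it carries one hydrogen and a double bond to O7. C5 is the methylene joined to C2 and to C9. C9 is a second methylene, and it carries the hydroxyl oxygen O3, which in turn carries H3. In the same step O7-H3 forms, O3-H3 breaks and C9-C5 breaks; H3 passes from O3 to O7, and the chain is cut between its two methylene carbons. O3-C9 rises to a double bond, C5-C2 rises to a double bond and C2-O7 drops to a single bond. At the saddle point H3, O3, C9, C5, C2 and O7 make up a ring of six atoms. Two molecules are the products. One is ethenol, an enol in which O7 now bears the former H3 and C5 is a terminal methylene. The other is formaldehyde, in which O3 bears no hydrogen and C9 no carbon.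

In this class one molecule passes through the saddle point; its barriers here are measured from the minimum at the reactant end of the path, at B3LYP-D3(BJ)/def2-SVP, gas phase, on that level's own geometries and harmonic frequencies. To the electronic barrier is added the change in zero-point energy, the energy that a molecule's vibrations keep even at absolute zero. -3.7 kcal/mol: that is the correction of this step, whose barrier is 35.5 kcal/mol in electronic energy and 31.8 kcal/mol with zero-point energy. -3.7 kcal/mol is the median correction over 31 of the class's steps, and -4.4 kcal/mol to -2.2 kcal/mol holds four in five of them; the step told here lies inside that range. With 3.7 kcal/mol taken off, the electronic barrier met the barrier with zero-point energy within 1.5 kcal/mol in at least four of five counted steps; the same serves for a further step of the class. Here: 35.5 kcal/mol less 3.7 kcal/mol leaves 31.8 kcal/mol, against 31.8 kcal/mol computed: 0.0 kcal/mol apart, inside the margin.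

How often such an estimate holds was counted on some computed cases of the class; for further cases it may hold less often.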